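`C1COC([C:6]2=[CH:1][CH2:4]O[CH2:5]2)O1`

What exactly is being varied? One position only: the group on C6 of a ring of five atoms that holds one oxygen. Eight groups are tried there: the saturated ring with two oxygens drawn in `C1=C(C2OCCO2)COC1`, then 4-pyridyl, phenoxy, 3-pyridyl, cyclobutyl, cyclopentyl, 2-furyl and 3-furyl.

What has to be settled next is what all eight share. Take that first group as the drawn case: `C1COC([C:6]2=[CH:1][CH2:4]O[CH2:5]2)O1>>C1COC([c:6]2[cH:1][cH:4]o[cH:5]2)O1.[H][H]`. In every member C4 and C5 are the two ring carbons bonded to the ring oxygen, and each bears a hydrogen that must leave. C4-H4 breaks, H5-C5 breaks, and H5-H4 forms, which sends the two hydrogens away as one molecule. In the ring, C5-C6 rises to a double bond, C1-C4 rises to a double bond, and C6-C1 drops to a single bond.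

Where does the varied group stand relative to all this? C6 bears no hydrogen of its own. It stands next to C5, which gives up H5, and two bonds from C4, which gives up H4.

The drawings also sort the groups by the atom that meets C6. In the phenoxy member, `C1=C(Oc2ccccc2)COC1`, that atom is an oxygen. In the cyclobutyl and cyclopentyl members it is a saturated ring carbon. It is one in `C1=C(C2OCCO2)COC1` as well, and there that carbon carries two oxygens. In the 3-pyridyl, 4-pyridyl, 2-furyl and 3-furyl members it is a carbon of a second, unsaturated ring, as in `C1=C(c2ccncc2)COC1`. The two pyridyl groups differ in the place of the ring nitrogen, and the two furyl groups in the place of the ring oxygen.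

Does this sorting mean anything for the height of the barrier? Only numbers can tell. Unless something else is named, an energy here is an electronic energy at ωB97M-V/def2-TZVP on geometries from B3LYP-D3(BJ)/def2-SVP in the gas phase, and a barrier is counted from the reactant at its lowest located minimum.

Start with two groups from different sets: the barrier in electronic energy above the reactant at its lowest located minimum at ωB97M-V/def2-TZVP//B3LYP-D3(BJ)/def2-SVP in the gas phase for the 1,3-dioxolan-2-yl member, 53.9 kcal/mol, and that for the 4-pyridyl member, 53.9 kcal/mol, are about the same. With oxygen on C6 set beside a pyridyl carbon, the barrier in electronic energy above the reactant at its lowest located minimum at ωB97M-V/def2-TZVP//B3LYP-D3(BJ)/def2-SVP in the gas phase for the phenoxy member, 55.9 kcal/mol, is higher than that for the 3-pyridyl member, 54.1 kcal/mol. Of the two saturated carbon rings, the barrier in electronic energy above the reactant at its lowest located minimum at ωB97M-V/def2-TZVP//B3LYP-D3(BJ)/def2-SVP in the gas phase for the cyclobutyl member, 54.6 kcal/mol, and that for the cyclopentyl member, 54.4 kcal/mol, are about the same. For the two furyl groups, the barrier in electronic energy above the reactant at its lowest located minimum at ωB97M-V/def2-TZVP//B3LYP-D3(BJ)/def2-SVP in the gas phase for the 2-furyl member, 55.1 kcal/mol, and that for the 3-furyl member, 55.3 kcal/mol, are about the same. Across all the groups tried on C6, the calculation finds a range of 2.0 kcal/mol between the lowest and the highest value of the barrier in electronic energy above the reactant at its lowest located minimum at ωB97M-V/def2-TZVP//B3LYP-D3(BJ)/def2-SVP in the gas phase in the series.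

A barrier is one number, and a sceptic wants to see the saddle point behind it. Charges are IAO charges and bond orders are Wiberg bond orders in the IAO basis, at B3LYP-D3(BJ)/def2-SVP. Where along the path does the saddle point sit, and does the group on C6 move it? The transition state is central in all eight members.

Does H5-C5, on the carbon beside C6, part from its hydrogen at a different pace from C4-H4? For the group bound through oxygen, at the transition state of the phenoxy member, H5-C5 and C4-H4 are about equally far along. The bond orders of that member give the detail: H5-C5 has made 51% of its change in bond order at the transition state of the phenoxy member, and C4-H4 has made 50% of its change in bond order. How far has the new bond come in the same structure? H5-H4 has made 43% of its change in bond order.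

The other sets need the same check. For the group with two oxygens on the carbon at C6, at the transition state of the 1,3-dioxolan-2-yl member, C4-H4 and H5-C5 are about equally far along. For a group from the unsaturated rings, C4-H4 and H5-C5 are about equally far along at the transition state of the 4-pyridyl member.

How long is the breaking bond at C4, in one member from each set? The optimised structures have C4-H4 at 1.50 Å at the transition state of the 1,3-dioxolan-2-yl member, C4-H4 at 1.51 Å at the transition state of the phenoxy member and C4-H4 at 1.53 Å at the transition state of the 2-furyl member.

One quantity remains to be checked: the energy between the reactant and the separate products, the new ring and one molecule of hydrogen, `[H][H]`. The saturated rings come in with a reaction energy for the 1,3-dioxolan-2-yl member of 14.3 kcal/mol in electronic energy between the separate, relaxed molecules of the two sides at ωB97M-V/def2-TZVP//B3LYP-D3(BJ)/def2-SVP in the gas phase. Beside it stand a reaction energy for the cyclobutyl member of 15.0 kcal/mol in electronic energy between the separate, relaxed molecules of the two sides at ωB97M-V/def2-TZVP//B3LYP-D3(BJ)/def2-SVP in the gas phase and a reaction energy for the cyclopentyl member of 14.8 kcal/mol in electronic energy between the separate, relaxed molecules of the two sides at ωB97M-V/def2-TZVP//B3LYP-D3(BJ)/def2-SVP in the gas phase. The pyridyl groups bring a reaction energy for the 4-pyridyl member of 14.5 kcal/mol in electronic energy between the separate, relaxed molecules of the two sides at ωB97M-V/def2-TZVP//B3LYP-D3(BJ)/def2-SVP in the gas phase and a reaction energy for the 3-pyridyl member of 14.7 kcal/mol in electronic energy between the separate, relaxed molecules of the two sides at ωB97M-V/def2-TZVP//B3LYP-D3(BJ)/def2-SVP in the gas phase. The furyl groups bring a reaction energy for the 2-furyl member of 15.6 kcal/mol in electronic energy between the separate, relaxed molecules of the two sides at ωB97M-V/def2-TZVP//B3LYP-D3(BJ)/def2-SVP in the gas phase and a reaction energy for the 3-furyl member of 15.8 kcal/mol in electronic energy between the separate, relaxed molecules of the two sides at ωB97M-V/def2-TZVP//B3LYP-D3(BJ)/def2-SVP in the gas phase. With oxygen on C6, the calculation has a reaction energy for the phenoxy member of 18.0 kcal/mol in electronic energy between the separate, relaxed molecules of the two sides at ωB97M-V/def2-TZVP//B3LYP-D3(BJ)/def2-SVP in the gas phase.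

Does the reaction energy go along with the barrier here?

Among the eight members, in every pair that differs in both, the lower barrier in electronic energy above the reactant at its lowest located minimum at ωB97M-V/def2-TZVP//B3LYP-D3(BJ)/def2-SVP in the gas phase goes with the lower reaction energy between the separate, relaxed molecules of the two sides.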